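`C[CH:5](C)/[C:4](O)=[N:9]\[C-:8]=[NH2+]`

I start with the ring in which the bonds change. At the saddle point the reacting atoms close a ring of five: C5, C4, N9, C8 and H5. I trace it on the reactant, `C[CH:5](C)/[C:4](O)=[N:9]\[C-:8]=[NH2+]`. C5 carries two methyl groups and H5. C5 is bonded to C4, which bears the hydroxyl group. C4 is double-bonded to N9. N9 is bonded to C8, the carbon drawn with the negative charge. C8 in turn is double-bonded to a nitrogen drawn with the positive charge.

Now the product, `C[C:5](C)=[C:4](O)/[N:9]=[CH:8]/N`. The former H5 sits on C8. So C5-H5 breaks. And C8-H5 forms. The rest I read off the drawing. C4-C5 rises to a double bond. C4-N9 drops to a single bond. C8-N9 rises to a double bond. The bond from C8 to the terminal nitrogen drops to a single bond. The formal charges are gone in the product. One hydrogen moves across the chain, and the double bonds shift along it. I commit to that as the step.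

Next I need energies, and I fix the convention at this point: the level is B3LYP-D3(BJ)/def2-SVP in the gas phase and the energies are given in electronic energy, unless something else is named; a barrier is counted from the minimum at the reactant end of the path. The saddle point and the minima on both sides were optimised there. Every other level is a single point on those geometries.

What do I want to know? How high is the barrier at the level of the geometries? What do the other two levels give for it? How much does the number move from one level to the next?

I take the barriers one functional after another. For the hydrogen shift the calculation gives a barrier of 19.7 kcal/mol in electronic energy above the minimum at the reactant end of the path at B3LYP-D3(BJ)/def2-SVP in the gas phase. With the dispersion term left off, it gives a barrier of 20.2 kcal/mol in electronic energy above the minimum at the reactant end of the path at B3LYP/def2-SVP//B3LYP-D3(BJ)/def2-SVP in the gas phase. With the other functional and basis set, it gives a barrier of 22.2 kcal/mol in electronic energy above the minimum at the reactant end of the path at ωB97M-V/def2-TZVP//B3LYP-D3(BJ)/def2-SVP in the gas phase.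

The reaction energies get the same walk. The calculation gives a reaction energy of -20.5 kcal/mol in electronic energy between the minima at the two ends of the path at B3LYP-D3(BJ)/def2-SVP in the gas phase. Then comes a reaction energy of -20.6 kcal/mol in electronic energy between the minima at the two ends of the path at B3LYP/def2-SVP//B3LYP-D3(BJ)/def2-SVP in the gas phase. Then comes a reaction energy of -19.6 kcal/mol in electronic energy between the minima at the two ends of the path at ωB97M-V/def2-TZVP//B3LYP-D3(BJ)/def2-SVP in the gas phase.

Now the shifts of the barrier, in the same order of levels. In the calculation, going from B3LYP-D3(BJ)/def2-SVP to B3LYP/def2-SVP//B3LYP-D3(BJ)/def2-SVP, in electronic energy in the gas phase, moves the barrier, counted from the minimum at the reactant end of the path, by 0.5 kcal/mol, which counts as about the same. Then, going from B3LYP-D3(BJ)/def2-SVP to ωB97M-V/def2-TZVP//B3LYP-D3(BJ)/def2-SVP, in electronic energy in the gas phase, raises the barrier, counted from the minimum at the reactant end of the path, by 2.5 kcal/mol.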